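The question: in the step `Fc1c(F)c(F)c([C:8]2=[CH:3][C@@H:1]3O[C@H:9]2[CH:7]=[CH:4]3)c(F)c1F>>Fc1c(F)c(F)c([C:8]#[CH:3])c(F)c1F.o1[cH:1][cH:4][cH:7][cH:9]1`, which bonds change, and how high is the barrier?

Start at C8. It carries the pentafluorophenyl ring and is double-bonded to C3, which carries one hydrogen. All five fluorines stand on that aryl ring, and none stands on a labelled atom. Next to these two alkene carbons are the bridgeheads: C9 is bonded to C8, and C1 is bonded to C3. Each bridgehead carries one hydrogen and the bridging oxygen. The other double bond joins C4 and C7, each with one hydrogen, and C4 is bonded to C1 while C7 is bonded to C9. The six carbons thus form a six-membered ring with two double bonds. The oxygen spans this ring from C1 to C9, which closes two five-membered rings that share the oxygen.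

Now read the right side of the arrow. Furan, `[cH:7]1[cH:4][cH:1]o[cH:9]1`, holds the oxygen and the ring atoms C1, C4, C7 and C9 in that order. The alkyne `[CH:3]#[C:8]c1c(F)c(F)c(F)c(F)c1F` holds C3 and C8. The two fragments are linked in the reactant by two bonds, so C1-C3 breaks and C9-C8 breaks. No pair of atoms that stood apart gains a bond, and the step is a cycloreversion, the reverse of adding the alkyne across C1 and C9 of furan. Everything else is a change of bond order inside each fragment. The alkyne ends with a triple bond that carries the aryl ring at one end, and furan ends with a five-membered ring holding two double bonds.

How high is the barrier to this fragmentation?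

Each number in a solvent rests on single points at the gas-phase geometries, in electronic energy at B3LYP-D3(BJ)/def2-SVP, and is set against the gas phase; the barrier is counted from the minimum at the reactant end of the path; up to 0.5 kcal/mol counts as about the same. The calculation finds for this step a barrier of 35.4 kcal/mol in the gas phase. The saddle point connects the oxygen-bridged bicycle `Fc1c(F)c(F)c([C:8]2=[CH:3][C@H:1]3[CH:4]=[CH:7][C@@H:9]2O3)c(F)c1F` with furan and the alkyne. With the conductor-like model, acetonitrile lowers the barrier by 0.2 kcal/mol; toluene lowers it by 0.1 kcal/mol: both count as about the same as in the gas phase. The pentafluorophenyl ring stays on C8 on both sides of the arrow. With SMD, acetonitrile raises the barrier by 0.3 kcal/mol; toluene raises it by 0.7 kcal/mol: the first counts as about the same as in the gas phase. The oxygen stays bonded to C1 and to C9 on both sides of the arrow. For toluene SMD leaves the barrier 0.8 kcal/mol above the conductor-like model's, the larger of the two gaps between the models. The charges are IAO charges. The labelled atoms are the six carbons of the drawn ring, namely the bridgeheads C1 and C9 and the alkene carbons C3, C4, C7 and C8; at them C1-C3 and C9-C8 break, C8-C3 rises to a triple bond, C1-C4 and C7-C9 rise to double bonds, and C4-C7 drops to a single bond. Signs aside, the labelled atoms bear about as much charge at the transition state as at the reactant end of the path. Of every 100 steps computed alike whose labelled atoms bear about as much charge, signs aside, at the transition state, acetonitrile in the conductor-like model lowers the barrier in 46, leaves it about the same in 36 and raises it in 18: this step is one of the 36 with about the same barrier; in SMD acetonitrile leaves this step's barrier about the same.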